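The thought on seeing the structures goes to two hydrogens on the move: `C[C@H:6](c1ccoc1)[OH:4].COC[CH:3]=[O:2]>>C[C:6](c1ccoc1)=[O:4].COC[CH2:3][OH:2]`. As drawn, from left to right, this step is an uncatalysed transfer of two hydrogens from an alcohol to a carbonyl group. Partner A is `C[C@@H:6]([OH:4])c1ccoc1`, which bears O4, C6, H6 and H4, and partner B is `COC[CH:3]=[O:2]`, which bears O2 and C3. Partner A carries H6 on C6 and H4 on O4, and C6 also bears a methyl group and a furan ring. Partner B is an aldehyde whose carbon C3 is double-bonded to O2 and joined to a methoxymethyl group. The drawn products show that H6-C3 and H4-O2 form, that H6-C6 and O4-H4 break, that C6-O4 rises to a double bond and that C3-O2 drops to a single bond.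

The forecaster pictured H6 moving as a hydride from C6 to C3 and H4 moving as a proton from O4 to O2 in one concerted event. The forecaster reasoned that no catalyst or metal would organize the two partners. Only the developing charge separation would hold the arrangement together, and the forecaster argued that this lack of organization would set the barrier. The furan ring on C6 should stabilize the positive character developing there as H6 leaves, and the methyl group should help by donation. The methoxymethyl group next to C3 should make that carbon a slightly better hydride acceptor. The forecaster expected these substituents to shift the barrier only modestly. The forecaster judged that converting a secondary alcohol and an aldehyde into a conjugated ketone and a primary alcohol should be close to thermoneutral. With so small a driving force, H6 should lie roughly midway between C6 and C3. The forecaster expected H6-C6 and H6-C3 to be stretched to similar lengths, with H6-C6 marginally shorter because of the small exothermicity. The forecaster concluded that the transition state would be central and that the barrier would be the one an unorganized transfer should demand.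

The calculation now takes up the same two partners. The path has a single stage, and its saddle point has a single imaginary frequency of 1381i cm-1. Unless the sentence names something else, read every energy as electronic energy at ωB97X-D/def2-TZVP on geometries from B3LYP-D3(BJ)/def2-SVP in the gas phase and every barrier as measured from the separated molecules. Across the whole step there is a reaction energy that comes to -11.2 kcal/mol between the separate, relaxed molecules of the two sides, in electronic energy at ωB97X-D/def2-TZVP//B3LYP-D3(BJ)/def2-SVP in the gas phase. At this level, the step is more exothermic than the forecaster's guess of close to thermoneutral.

The frontier orbitals of the separate molecules include the HOMO of partner A at -6.3 eV at B3LYP-D3(BJ)/def2-SVP and the LUMO of partner B at -0.9 eV at B3LYP-D3(BJ)/def2-SVP. The gap from the HOMO of partner A to the LUMO of partner B at B3LYP-D3(BJ)/def2-SVP, 5.4 eV, is smaller than the gap from the HOMO of partner B to the LUMO of partner A at B3LYP-D3(BJ)/def2-SVP, 7.3 eV. By bond order is meant the Wiberg bond order in the IAO basis, by charge the IAO charge, at B3LYP-D3(BJ)/def2-SVP. Partner A has given up 0.25 e of charge at the transition state, and partner B has taken up 0.25 e of charge at the transition state. For the atom in transit between the two carbons, the calculation assigns H6 with a charge of 0.11 e at the reactant end of the path and H6 with a charge of 0.10 e at the transition state. The carbonyl oxygen of partner B appears as O2 with a charge of -0.38 e at the reactant end of the path and O2 with a charge of -0.49 e at the transition state.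

Next comes the cost of reaching the saddle point, split into distortion and interaction. The 41.5 kcal/mol of electronic energy to distort partner A, the 14.5 kcal/mol of electronic energy to distort partner B and the electronic interaction energy of -44.3 kcal/mol between them add up to the barrier of 11.7 kcal/mol in electronic energy above the separated molecules at B3LYP-D3(BJ)/def2-SVP in the gas phase. The height of the climb itself comes out as a 19.8 kcal/mol barrier above the separated molecules, in electronic energy at ωB97X-D/def2-TZVP//B3LYP-D3(BJ)/def2-SVP in the gas phase. The blind forecast of 33.0 kcal/mol for the barrier in electronic energy above the separated molecules at ωB97X-D/def2-TZVP//B3LYP-D3(BJ)/def2-SVP in the gas phase proved 13.2 kcal/mol too high.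

The geometry of the saddle point starts with the new bond to H6: the optimised structure has H6-C3 measuring 1.32 Å at the transition state. The forecast of 1.41 Å for H6-C3 proved 0.09 Å too long, which counts as a hit. On the other side of H6 the computed path has H6-C6 measuring 1.11 Å at the reactant end of the path and H6-C6 measuring 1.36 Å at the transition state. The forecast of 1.37 Å for H6-C6 proved 0.01 Å too long, which counts as a hit. Around H4 stand H4-O2 measuring 1.26 Å and O4-H4 measuring 1.14 Å.

How far have the bonds come at this point? The bond order of H6-C3 at the transition state, 0.48, is larger than that of H4-O2, 0.38, and the bond order of H6-C6 at the transition state, 0.43, is smaller than that of O4-H4, 0.50. The two carbon-oxygen bonds show a C6-O4 bond order of 1.24 at the transition state and a C3-O2 bond order of 1.32. H6-C6 and H6-C3 are about equally far along at the transition state, and at the transition state, H4-O2 and O4-H4 are about equally far along. The structure carries a synchronicity of 0.92 at the transition state, and the four forming and breaking bonds have made 47% of their change in bond order on average at the transition state. The blind forecast that the transition state would be central holds: the transition state is central.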